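Start with what sits at the reacting atoms. In the sulfine `C/[CH:6]=[S+:1]/[O-:3]`, C6 bears a methyl group and a hydrogen and is doubly bonded to S1, which carries the formal positive charge; O3, on S1, carries the formal negative charge. In the ketone `C=CC(=O)[CH:2]=[CH2:4]`, C2 bears a hydrogen and stands directly on the carbonyl carbon, C4 is the methylene end of that vinyl group, and a second vinyl group sits on the other side of the carbonyl. The product as drawn is `C=CC(=O)[C@@H:2]1[C@H:6](C)[S:1][O:3][CH2:4]1`. As drawn, from left to right, this step is a 1,3-dipolar cycloaddition of a sulfine (a thiocarbonyl oxide) to an alkene.

Two bonds form: C6-C2 joins the carbon of the sulfine to the vinyl carbon on the carbonyl, and O3-C4 joins the oxygen of the sulfine to the methylene end. C6-S1 drops to a single bond, and C2-C4 drops to a single bond. Of the ketone, the step uses one vinyl group, C2 and C4; the carbonyl and the second vinyl group take no part in the bond changes. The transition state is endo, with the ketone's carbonyl group s-cis to the reacting double bond C2-C4, and at this saddle point the reacting atoms form a ring of five atoms.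

New in the product is a saturated ring of five atoms, closed through C2, C6, S1, O3 and C4. C2 now bears the acyl group with the remaining vinyl group, plus a hydrogen; C6 keeps its methyl group and hydrogen; C4 is a ring methylene bonded to O3. S1 and O3 are formally neutral, and C2 and C6 are stereocentres as drawn.

The geometries come from B3LYP-D3(BJ)/def2-SVP; the barriers, electronic energies in the gas phase, count from the separated molecules. The barrier of this step: 12.4 kcal/mol at M06-2X/def2-TZVP; 13.3 kcal/mol at ωB97M-V/def2-TZVP; the move, +0.9 kcal/mol. Of its class 423 steps are computed alike: for them that move has a median of +0.3 kcal/mol, and eight of ten lie between -0.3 kcal/mol and +0.8 kcal/mol: this step lies over the upper end of that span. A small median move, +0.3 kcal/mol: on a next step of this class computed alike allow for 0.6 kcal/mol around the barrier at M06-2X/def2-TZVP with the median added: so near the sum came to the barrier at ωB97M-V/def2-TZVP in eight of ten or more of these steps. Tried on this step: 12.7 kcal/mol expected, 13.3 kcal/mol found at ωB97M-V/def2-TZVP: off by 0.6 kcal/mol, inside the allowance.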